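`C=C[C:8]#[N+:2][O-:5].O=C1C=CC(=O)[CH:3]=[C:9]1F`

Five atoms make up the ring at the saddle point: C8, N2 and O5 from one molecule, C3 and C9 from the other. The first molecule is `C=C[C:8]#[N+:2][O-:5]`. It has a vinyl group on C8, a triple bond drawn from C8 to N2, a formal positive charge on N2 and a formal negative charge on O5. The second molecule is `O=C1C=CC(=O)[CH:3]=[C:9]1F`, a six-membered ring with two carbonyl groups and two ring double bonds. One of these double bonds joins C3, which carries a hydrogen, to C9, which carries the fluorine.

Reading the product `C=C[C:8]1=[N:2][O:5][C@@H:3]2C(=O)C=CC(=O)[C@:9]12F` against these two molecules tells what has to happen. C8-C9 forms and O5-C3 forms, which is two new bonds in the same step. C8-N2 drops to a double bond. C9-C3 drops to a single bond. The other ring double bond, the two carbonyl groups and the vinyl group are drawn unchanged. The product holds a new five-membered ring fused to the six-membered one along C3 and C9, and the fluorine stays on C9, now a carbon with four single bonds.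

What does it cost to bring the two molecules to that saddle point, and what comes back at the product? A convention is needed here: barriers are counted from the separated molecules; unless something else is named they are given in electronic energy, in the gas phase, at B3LYP-D3(BJ)/def2-SVP. All structures along the step were optimised at that level, and there the climb comes out as a barrier in electronic energy above the separated molecules at B3LYP-D3(BJ)/def2-SVP in the gas phase that comes to 8.5 kcal/mol. For the whole step the calculation finds a reaction energy in electronic energy between the separate, relaxed molecules of the two sides at B3LYP-D3(BJ)/def2-SVP in the gas phase that comes to -31.6 kcal/mol.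

How does the number read when other levels are applied to the same set of optimised structures? Taking them by name, one after another, the next result is a barrier in electronic energy above the separated molecules at M06-2X/def2-TZVP//B3LYP-D3(BJ)/def2-SVP in the gas phase that comes to 17.1 kcal/mol. Against the starting value, in electronic energy in the gas phase, the change from B3LYP-D3(BJ)/def2-SVP to M06-2X/def2-TZVP//B3LYP-D3(BJ)/def2-SVP raises the barrier, counted from the separated molecules, by 8.6 kcal/mol. The product side here has a reaction energy in electronic energy between the separate, relaxed molecules of the two sides at M06-2X/def2-TZVP//B3LYP-D3(BJ)/def2-SVP in the gas phase that comes to -34.2 kcal/mol.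

Next comes a barrier in electronic energy above the separated molecules at PBE0-D3(BJ)/def2-TZVP//B3LYP-D3(BJ)/def2-SVP in the gas phase that comes to 11.6 kcal/mol. In electronic energy in the gas phase, the change from B3LYP-D3(BJ)/def2-SVP to PBE0-D3(BJ)/def2-TZVP//B3LYP-D3(BJ)/def2-SVP raises the barrier, counted from the separated molecules, by 3.2 kcal/mol. The matching figure for the whole step is a reaction energy in electronic energy between the separate, relaxed molecules of the two sides at PBE0-D3(BJ)/def2-TZVP//B3LYP-D3(BJ)/def2-SVP in the gas phase that comes to -34.3 kcal/mol.

The remaining level returns a barrier in electronic energy above the separated molecules at ωB97M-V/def2-TZVP//B3LYP-D3(BJ)/def2-SVP in the gas phase that comes to 13.3 kcal/mol. In electronic energy in the gas phase, the change from B3LYP-D3(BJ)/def2-SVP to ωB97M-V/def2-TZVP//B3LYP-D3(BJ)/def2-SVP raises the barrier, counted from the separated molecules, by 4.8 kcal/mol. For reactants to product it yields a reaction energy in electronic energy between the separate, relaxed molecules of the two sides at ωB97M-V/def2-TZVP//B3LYP-D3(BJ)/def2-SVP in the gas phase that comes to -39.0 kcal/mol.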